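`COC(=O)OC1(OC(=O)OC)C[C:2]([C:8](=[O:5])[O-:10])([N+:1](=[O:3])[O-:4])C1`

Notes to self on this step. The reactant is built on a four-membered carbon ring. One ring carbon, C2, is quaternary: it carries the nitro group through N1 and the carboxylate through C8, and its other two bonds stay in the ring. The ring carbon across from it holds two carbonate groups, each ending in a methyl group, and the two ring methylene carbons link these centres. The negative charge of the carboxylate is drawn on O10. N1 carries a plus charge, with O4 drawn minus and O3 double-bonded. The whole thing as drawn: `COC(=O)OC1(OC(=O)OC)C[C:2]([C:8](=[O:5])[O-:10])([N+:1](=[O:3])[O-:4])C1>>COC(=O)OC1(OC(=O)OC)C[C:2](=[N+:1]([O-:3])[O-:4])C1.[C:8](=[O:5])=[O:10]`. As drawn, from left to right, this step is a loss of carbon dioxide from a nitroacetate anion.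

Reading across the arrow, C8-C2 breaks. C8 leaves with O5 and O10 as carbon dioxide, and O10-C8 rises to a double bond. On the ring side, C2-N1 rises to a double bond and N1-O3 drops to a single bond. The drawn product has O3 and O4 both minus. The carbonate groups take no part in the drawn change.

What would one expect from those structures? The forecaster pictured the electron pair of C8-C2 staying on C2. It reasoned that the charge would pass straight into the nitro group and be shared by O3 and O4. The forecaster judged the nitro group an excellent acceptor for a developing carbanion. In the forecaster's view the departing group and the accepting group should be matched, which should make the cleavage easy. The forecaster expected a stable neutral carbon dioxide molecule and a well stabilised anion to make the step exothermic.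

How high is the saddle point? Time for energies: energies are given in electronic energy at ωB97M-V/def2-TZVP//B3LYP-D3(BJ)/ma-def2-SVP (with p functions on hydrogen) in a conductor-like polarizable continuum model of water and a barrier is counted from the reactant at its lowest located minimum, unless something else is named; the geometries were optimised in that medium too. The calculation gives a barrier of 22.3 kcal/mol above the reactant at its lowest located minimum, in electronic energy at ωB97M-V/def2-TZVP//B3LYP-D3(BJ)/ma-def2-SVP (with p functions on hydrogen) in a conductor-like polarizable continuum model of water. The blind forecast of 20.0 kcal/mol for the barrier in electronic energy above the reactant at its lowest located minimum at ωB97M-V/def2-TZVP//B3LYP-D3(BJ)/ma-def2-SVP (with p functions on hydrogen) in a conductor-like polarizable continuum model of water proved 2.3 kcal/mol too low.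

The count can also start elsewhere. Start it at the path's own end and the answer is a barrier of 18.9 kcal/mol above the minimum at the reactant end of the path, in electronic energy at ωB97M-V/def2-TZVP//B3LYP-D3(BJ)/ma-def2-SVP (with p functions on hydrogen) in a conductor-like polarizable continuum model of water.

How much of the figure hangs on the method? Level after level on the same structures (the saddle point and the minima on both sides, from B3LYP-D3(BJ)/ma-def2-SVP (with p functions on hydrogen)), the barrier in electronic energy above the reactant at its lowest located minimum in a conductor-like polarizable continuum model of water reads 17.4 kcal/mol at B3LYP-D3(BJ)/ma-def2-SVP (with p functions on hydrogen), 15.8 kcal/mol at B3LYP-D3(BJ)/def2-TZVP, 21.0 kcal/mol at M06-2X/def2-TZVP, 20.5 kcal/mol at ωB97X-D/def2-TZVP and 22.3 kcal/mol at ωB97M-V/def2-TZVP.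

The surrounding medium comes last, one at a time. The barrier, counted from the reactant at its lowest located minimum, rises by 6.7 kcal/mol on the way from the gas phase into a conductor-like polarizable continuum model of dichloromethane, at B3LYP-D3(BJ)/ma-def2-SVP (with p functions on hydrogen), both on the geometries optimised in a conductor-like polarizable continuum model of water, in electronic energy. Next, the barrier, counted from the reactant at its lowest located minimum, rises by 7.3 kcal/mol on the way from the gas phase into a conductor-like polarizable continuum model of acetonitrile, at B3LYP-D3(BJ)/ma-def2-SVP (with p functions on hydrogen), both on the geometries optimised in a conductor-like polarizable continuum model of water, in electronic energy. Then, the barrier, counted from the reactant at its lowest located minimum, rises by 7.4 kcal/mol on the way from the gas phase into a conductor-like polarizable continuum model of water, at B3LYP-D3(BJ)/ma-def2-SVP (with p functions on hydrogen), both on the geometries optimised in a conductor-like polarizable continuum model of water, in electronic energy.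

Where does the step lead? The path ends with a 13.1 kcal/mol reaction energy between the minima at the two ends of the path, in electronic energy at ωB97M-V/def2-TZVP//B3LYP-D3(BJ)/ma-def2-SVP (with p functions on hydrogen) in a conductor-like polarizable continuum model of water. The calculation also has a 10.7 kcal/mol reaction energy between the minima at the two ends of the path, in electronic energy at B3LYP-D3(BJ)/ma-def2-SVP (with p functions on hydrogen) in a conductor-like polarizable continuum model of water. The last figure is a 16.9 kcal/mol reaction energy between the separate, relaxed molecules of the two sides, in electronic energy at ωB97M-V/def2-TZVP//B3LYP-D3(BJ)/ma-def2-SVP (with p functions on hydrogen) in a conductor-like polarizable continuum model of water. The blind forecast of -6.0 kcal/mol for the reaction energy in electronic energy between the separate, relaxed molecules of the two sides at ωB97M-V/def2-TZVP//B3LYP-D3(BJ)/ma-def2-SVP (with p functions on hydrogen) in a conductor-like polarizable continuum model of water proved 22.9 kcal/mol too low.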